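How far does the barrier of this step depend on the calculation behind it, and what do I allow for on a next step of its kind?

Let us take it from the drawing: `N#CC[N:1]=[N+:2]=[N-:6].COC[C:4]#[C:9]C>>COC[c:4]1[n:6][n:2][n:1](CC#N)[c:9]1C`. The azide `N#CC[N:1]=[N+:2]=[N-:6]` is a chain of three nitrogens, N1, N2 and N6, with a cyanomethyl group on N1; the formal charges are plus on N2 and minus on N6, and N6 bears nothing further. The alkyne `C[C:9]#[C:4]COC` has a substituent at each end of its triple bond: a methoxymethyl group on C4 and a methyl group on C9. As drawn, from left to right, this step is a 1,3-dipolar cycloaddition of an azide to an alkyne. Two bonds form: N1-C9 joins the nitrogen with the cyanomethyl group to the carbon with the methyl group, and N6-C4 joins the free end of the chain to the carbon with the methoxymethyl group. The product `COC[c:4]1[n:6][n:2][n:1](CC#N)[c:9]1C` holds a new five-membered ring of N1, N2, N6, C4 and C9, with no formal charges.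

Electronic energies in the gas phase, barriers from the complex of the two partners; both levels on geometries from B3LYP-D3(BJ)/def2-SVP. 18.2 kcal/mol at B3LYP-D3(BJ)/def2-SVP, 20.1 kcal/mol at B3LYP-D3(BJ)/def2-TZVP: this step's barrier moves by +1.9 kcal/mol between the two. Its class, 34 steps computed alike, has a median of +2.0 kcal/mol for that change, with eight of ten from +1.6 kcal/mol to +2.3 kcal/mol: this step lies inside that span. What carries over to a next step computed alike is the barrier at B3LYP-D3(BJ)/def2-SVP plus the class's median, with an allowance of 0.4 kcal/mol, as an estimate of the barrier at B3LYP-D3(BJ)/def2-TZVP: it held in eight of ten or more of these steps. If nothing is added, this step's barrier at B3LYP-D3(BJ)/def2-SVP is 1.9 kcal/mol off the one at B3LYP-D3(BJ)/def2-TZVP; adding the median gives 20.2 kcal/mol and leaves 0.1 kcal/mol: within the allowance. The 34 steps counted include this step.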